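In the nitrone `C=CC[N+:6](=[CH2:1])[O-:7]` an allyl group sits on N6, the nitrogen that also carries the methylene end C1 through a double bond and the oxygen O7 through a single bond; N6 bears a formal positive charge and O7 a formal negative charge. In the alkene `O=[N+]([O-])[CH:9]=[CH2:4]` a nitro group sits on C9, which also bears one hydrogen, and C9 is joined by a double bond to C4, a methylene end with two hydrogens. The reaction as drawn is `C=CC[N+:6](=[CH2:1])[O-:7].O=[N+]([O-])[CH:9]=[CH2:4]>>C=CC[N:6]1[CH2:1][C@@H:9]([N+](=O)[O-])[CH2:4][O:7]1`. The step drawn here, read from left to right, is a 1,3-dipolar cycloaddition of a nitrone to an alkene.

The reacting atoms of the nitrone are C1 and O7, those of the alkene C9 and C4. Two bonds form: C1-C9 joins the methylene carbon of the nitrone to the nitro-bearing carbon of the alkene, and O7-C4 joins the oxygen to the methylene end of the alkene. C1-N6 drops to a single bond, and C9-C4 drops to a single bond. N6-O7 is drawn as a single bond on both sides of the arrow. The allyl group and the nitro group appear among none of the changes, and the terminal double bond of the allyl group stands in the product as drawn in the nitrone. At the saddle point the reacting atoms N6, C1, C9, C4 and O7 form a ring of five atoms, and the transition state is exo. The product is new in one saturated ring of five atoms: N6 is now a neutral ring nitrogen bearing the allyl group, O7 is a neutral ring oxygen, and C9 is a stereocentre bearing the nitro group, drawn with one configuration.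

Gas phase, electronic energies, barriers from the complex of the two partners; the geometries come from B3LYP-D3(BJ)/def2-SVP. From the separated molecules this step's barrier at B3LYP/def2-SVP reads 6.8 kcal/mol; they first bind to a complex 3.4 kcal/mol below them, and from that complex the barriers here are counted. The depth of the complex is no sharp number here: in a double-zeta basis close partners borrow each other's basis functions, and that lowers both the complex and the transition state by a few kcal/mol against the separated molecules. At B3LYP/def2-SVP this step's barrier is 10.2 kcal/mol, at B3LYP-D3(BJ)/def2-SVP 8.2 kcal/mol: a move by -2.0 kcal/mol. For that change the class's median is -2.1 kcal/mol over 386 steps computed alike; eight of ten lie between -3.4 kcal/mol and -1.1 kcal/mol; this step lies inside that span. Add the class's median to a barrier at B3LYP/def2-SVP: in eight of ten or more of these steps the sum lay within 1.3 kcal/mol of the barrier at B3LYP-D3(BJ)/def2-SVP; on a next step of the class allow for as much. For this step too the sum came within the allowance: 8.1 kcal/mol, 0.1 kcal/mol from its barrier at B3LYP-D3(BJ)/def2-SVP; without the median added the miss is 2.0 kcal/mol; this step is one of the 386 steps counted.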